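Which bonds do you have to make and break in `CC[C:1](C)=[C:8]=O.FC(F)[CH:4]=[O:2]>>CC[C@@:1]1(C)[C:8](=O)[O:2][C@H:4]1C(F)F`? As drawn, from left to right, this step is a [2+2] cycloaddition of a ketene with a carbonyl compound to a beta-lactone.

Take the left side. The ketene holds C1, which carries an ethyl group and a methyl group and is double-bonded to C8, and C8 in turn bears a double-bonded oxygen of its own. The partner is an aldehyde: C4 has one hydrogen and a difluoromethyl group, and it is double-bonded to O2. What is new on the right? C1-C4 forms, joining the alkyl-bearing carbon of the ketene to the aldehyde carbon. C8-O2 forms as well, joining the carbonyl carbon of the ketene to the aldehyde oxygen. And what is gone? C1-C8 drops to a single bond, and C4-O2 drops to a single bond. Now look at the product. You have a four-membered ring, with C1, C8, O2 and C4 in that order around it. C8 is a ring carbonyl carbon and O2 is the ring oxygen. What do you find at C1 and C4? Each now has four single bonds, and each is drawn as a stereocentre with its configuration specified.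

The comparison is of electronic energies in the gas phase; both levels are run on one set of geometries, from B3LYP-D3(BJ)/def2-SVP; by reaction energy is meant the difference between the separate, relaxed molecules of the two sides. For this step the calculation gives a reaction energy of -40.2 kcal/mol at B3LYP-D3(BJ)/def2-SVP and of -32.5 kcal/mol at B3LYP-D3(BJ)/def2-TZVP: a shift of +7.7 kcal/mol. Within the class, over 383 counted steps, the median shift is +6.3 kcal/mol and eight of ten fall between +5.4 kcal/mol and +7.4 kcal/mol; among those counted, this step lies over that span. For a further step of this class, the estimate of the reaction energy at B3LYP-D3(BJ)/def2-TZVP is the value at B3LYP-D3(BJ)/def2-SVP plus 6.3 kcal/mol; the margin is 1.1 kcal/mol (how far the span above reaches from its median); that margin is on the change of level alone. Applied to this step, the rule turns -40.2 kcal/mol into -33.9 kcal/mol (plus 6.3 kcal/mol); at B3LYP-D3(BJ)/def2-TZVP the calculation gives -32.5 kcal/mol; 1.4 kcal/mol apart, outside the margin. B3LYP-D3(BJ)/def2-TZVP puts this step's reaction energy too high: on the same geometries ωB97M-V/def2-TZVP gives -40.4 kcal/mol.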